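Structures first. The diene is `[CH2:3]=[CH:9][CH:8]=[CH2:2]` in the hydrogen member and `[CH2:3]=[CH:9]/[CH:8]=[CH:2]/C` in the methyl member, and the partner in both is the aldehyde `[O:6]=[CH:5]C1CC1`. Its carbon C5 carries a cyclopropyl ring and one hydrogen, and O6 is its oxygen. The diene ends are C2 and C3, with C8 and C9 between them: C2 is bonded to C8, C3 to C9. C3 is a bare methylene end in both members. C2 is where they part: the hydrogen member has a plain methylene end there, and the methyl member carries a methyl group on it. Nothing else in the two reactions is different.

Both drawings need the same bond changes. C3-C5 forms and C2-O6 forms, and a six-membered ring closes through O6. C9-C8 rises to a double bond. C3-C9 and C8-C2 drop to single bonds, and C5-O6 drops to a single bond. So the methyl group sits directly on an atom that gains a bond: C2, the one that takes up O6. The cyclopropyl ring sits on C5, the atom that gains the other new bond.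

Open questions for these notes. How high is the barrier in each member? What happens at C2-O6, the bond that starts from the atom carrying the change? What happens at C3-C5, at the opposite end of the diene? Where does each reaction end up?

Energies now. Unless something else is named, an energy here is an electronic energy at ωB97M-V/def2-TZVP on geometries from B3LYP-D3(BJ)/def2-SVP in the gas phase, and a barrier is counted from the separated molecules. Each member's transition state is the exo one; the endo paths are not compared here. On the barrier question, going from the hydrogen member to the methyl member lowers the barrier in electronic energy above the separated molecules at ωB97M-V/def2-TZVP//B3LYP-D3(BJ)/def2-SVP in the gas phase by 3.3 kcal/mol, from 30.1 kcal/mol to 26.8 kcal/mol.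

Now the two saddle points, bond by bond. Bond orders are Wiberg bond orders in the IAO basis, at B3LYP-D3(BJ)/def2-SVP. The methyl group stands on C2. The bond to ask about next is C2-O6. In the optimised structures, C2-O6 at the transition state of the methyl member, 2.03 Å, is longer than that bond at the transition state of the hydrogen member, 1.99 Å. At the opposite end of the diene, C3-C5 at the transition state of the hydrogen member, 2.08 Å, is longer than that bond at the transition state of the methyl member, 2.04 Å.

How far have the two forming bonds come, taken over both? The mean share of their change in bond order that the two forming bonds have made at the transition state of the hydrogen member, 42%, and that at the transition state of the methyl member, 42%, are about the same. How evenly do they share that change? The synchronicity at the transition state of the methyl member, 0.85, is smaller than that at the transition state of the hydrogen member, 0.92. And where does the saddle point sit along the path? The transition state is central in both members.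

Then the products, the closed ring in each member. The reaction energy in electronic energy between the separate, relaxed molecules of the two sides at ωB97M-V/def2-TZVP//B3LYP-D3(BJ)/def2-SVP in the gas phase for the hydrogen member, -24.1 kcal/mol, and that for the methyl member, -24.3 kcal/mol, are about the same.

Back to the barriers for a closing note: the barrier in electronic energy above the separated molecules at B3LYP-D3(BJ)/def2-SVP in the gas phase for the methyl member, 22.6 kcal/mol, is lower than that for the hydrogen member, 25.4 kcal/mol.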